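Question: how high is the barrier of the ring closure below, and how does that number depend on the kind of energy and the level of theory?

In `N#Cc1cccc(/[N:2]=[CH:5]/[CH:3]=[N+:9]=[N-:7])c1>>N#Cc1cccc(-[n:2]2[cH:5][cH:3][n:9][n:7]2)c1`, the imine nitrogen N2 carries a phenyl ring with a cyano group, and the imine carbon C5 carries one hydrogen and is joined to C3. C3 carries one hydrogen and the diazo group, whose inner nitrogen is N9 and whose terminal nitrogen is N7. As drawn, N9 bears the formal positive charge and N7 the formal negative one. As drawn, from left to right, this step is a ring closure of an alpha-diazoimine to a 1,2,3-triazole. The product is a triazole with five ring atoms. The new bond is N2-N7, and no bond breaks.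

The forecaster reasoned that this closure would be symmetry allowed. It expected the cost to lie mainly in bending the linear diazo unit and rotating about the central carbon-carbon bond into a cisoid geometry. The forecaster expected the step to release energy because an aromatic triazole would replace a diazo compound high in energy. It reasoned that a new nitrogen-nitrogen bond would replace a weak terminal pi bond.

Throughout, energies are given in electronic energy at ωB97M-V/def2-TZVP//B3LYP-D3(BJ)/def2-SVP in the gas phase, unless something else is named, and a barrier is counted from the minimum at the reactant end of the path. The calculation gives a barrier in electronic energy above the minimum at the reactant end of the path at ωB97M-V/def2-TZVP//B3LYP-D3(BJ)/def2-SVP in the gas phase that comes to 10.0 kcal/mol. The blind forecast of 19.0 kcal/mol for the barrier in electronic energy above the minimum at the reactant end of the path at ωB97M-V/def2-TZVP//B3LYP-D3(BJ)/def2-SVP in the gas phase came out 9.0 kcal/mol too high.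

The next kind of energy brings a barrier in electronic energy with zero-point energy above the minimum at the reactant end of the path at ωB97M-V/def2-TZVP//B3LYP-D3(BJ)/def2-SVP in the gas phase that comes to 9.9 kcal/mol. The enthalpy of activation is the difference in enthalpy between the saddle point and the reactant, which takes in the zero-point energy and the thermal energy of the molecule at constant pressure. The saddle point then shows a barrier in enthalpy above the minimum at the reactant end of the path at ωB97M-V/def2-TZVP//B3LYP-D3(BJ)/def2-SVP in the gas phase that comes to 9.3 kcal/mol. Free energy comes next, with a barrier in free energy (harmonic, 1 atm) above the minimum at the reactant end of the path at ωB97M-V/def2-TZVP//B3LYP-D3(BJ)/def2-SVP in the gas phase that comes to 10.7 kcal/mol. The treatment of the low modes brings a barrier in free energy (low modes after Grimme, 1 atm) above the minimum at the reactant end of the path at ωB97M-V/def2-TZVP//B3LYP-D3(BJ)/def2-SVP in the gas phase that comes to 10.5 kcal/mol. The other standard state brings a barrier in free energy (harmonic, 1 M) above the minimum at the reactant end of the path at ωB97M-V/def2-TZVP//B3LYP-D3(BJ)/def2-SVP in the gas phase that comes to 10.7 kcal/mol. Its counterpart for the low modes is a barrier in free energy (low modes after Grimme, 1 M) above the minimum at the reactant end of the path at ωB97M-V/def2-TZVP//B3LYP-D3(BJ)/def2-SVP in the gas phase that comes to 10.5 kcal/mol.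

Now the geometries stay and the method changes. On the geometries optimised at B3LYP-D3(BJ)/def2-SVP, the saddle point's and those of the minima on both sides, the barrier in electronic energy above the minimum at the reactant end of the path in the gas phase comes to 7.8 kcal/mol at B3LYP-D3(BJ)/def2-SVP, 8.3 kcal/mol at B3LYP/6-31G(d), 11.7 kcal/mol at M06-2X/6-311+G(d,p), 8.0 kcal/mol at PBE0-D3(BJ)/def2-SVP and 10.0 kcal/mol at ωB97M-V/def2-TZVP. Set against the geometry's own level, in electronic energy in the gas phase, the change from B3LYP-D3(BJ)/def2-SVP to B3LYP/6-31G(d)//B3LYP-D3(BJ)/def2-SVP moves the barrier, counted from the minimum at the reactant end of the path, by 0.5 kcal/mol, which counts as about the same. Likewise, in electronic energy in the gas phase, the change from B3LYP-D3(BJ)/def2-SVP to PBE0-D3(BJ)/def2-SVP//B3LYP-D3(BJ)/def2-SVP moves the barrier, counted from the minimum at the reactant end of the path, by 0.2 kcal/mol, which counts as about the same. In the remaining comparison, in electronic energy in the gas phase, the change from B3LYP-D3(BJ)/def2-SVP to M06-2X/6-311+G(d,p)//B3LYP-D3(BJ)/def2-SVP raises the barrier, counted from the minimum at the reactant end of the path, by 3.9 kcal/mol.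

The step ends with a -21.1 kcal/mol reaction energy in electronic energy between the minima at the two ends of the path at ωB97M-V/def2-TZVP//B3LYP-D3(BJ)/def2-SVP in the gas phase. The blind forecast of -44.0 kcal/mol for the reaction energy in electronic energy between the minima at the two ends of the path at ωB97M-V/def2-TZVP//B3LYP-D3(BJ)/def2-SVP in the gas phase came out 22.9 kcal/mol too low. The same two minima also show a -16.4 kcal/mol reaction energy in electronic energy between the minima at the two ends of the path at B3LYP-D3(BJ)/def2-SVP in the gas phase.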